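What can be read off the drawings before anything is computed? One molecule is common to both reactions: `[BH3-:4][NH3+:3]`, with boron B4 bound to nitrogen N3. The first ketone, `[O:8]=[C:7](C1CC1)C1OCCO1`, carries a cyclopropyl ring and a 1,3-dioxolan-2-yl group on its carbonyl carbon C7. The second ketone, `[O:8]=[C:7](c1ncco1)C1CC1`, keeps the cyclopropyl ring and has an oxazol-2-yl group on C7. The step for the first ketone is drawn as `[BH3-:4][NH3+:3].C1COC([C:7](C2CC2)=[O:8])O1>>[BH2:4][NH2:3].C1COC([C@@H:7](C2CC2)[OH:8])O1`. Which bonds have to change? H3-O8 and H4-C7 form, while H3-N3 and B4-H4 break, and the second ketone has the same list. The group that varies therefore stands directly on C7, an atom that forms a new bond.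

What would one expect from the structures alone? The forecaster reasoned that anything making C7 more electrophilic should help the transition state. It expected the 1,3-dioxolan-2-yl group to withdraw density only inductively through one sigma bond. The forecaster reasoned that the oxazol-2-yl ring would pull density both inductively and through the pi system. It judged that this pull would outweigh the conjugation lost as C7 turns tetrahedral. The forecaster thought that the ring nitrogen would also give a little extra stabilization through a weak contact with the protons on N3. The forecaster concluded that the oxazol-2-yl ketone would have the lower barrier and guessed a size for the gap.

What follows is electronic energy at ωB97M-V/def2-TZVP on geometries from B3LYP-D3(BJ)/def2-SVP in the gas phase wherever nothing else is named, with each barrier counted from the separated molecules. The blind forecast that the oxazol-2-yl member would have the lower barrier does not hold: the barrier in electronic energy above the separated molecules at ωB97M-V/def2-TZVP//B3LYP-D3(BJ)/def2-SVP in the gas phase for the 1,3-dioxolan-2-yl member, 3.2 kcal/mol, is lower than that for the oxazol-2-yl member, 8.2 kcal/mol. From one member to the other, the barrier in electronic energy above the separated molecules at ωB97M-V/def2-TZVP//B3LYP-D3(BJ)/def2-SVP in the gas phase of the oxazol-2-yl member lies 5.0 kcal/mol above that of the 1,3-dioxolan-2-yl member. On the size of that gap, the blind forecast of 2.0 kcal/mol for the gap by which the oxazol-2-yl member would lie below the other, both barriers taken in electronic energy above the separated molecules at ωB97M-V/def2-TZVP//B3LYP-D3(BJ)/def2-SVP in the gas phase, came out 7.0 kcal/mol too large.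

A sceptic now has to look inside each transition state. The bond orders are of Wiberg's kind, in the IAO basis and the charges are IAO charges, at B3LYP-D3(BJ)/def2-SVP. Start with H4, the atom on its way to C7, where the group sits. At the transition state of the 1,3-dioxolan-2-yl member, B4-H4 and H4-C7 are about equally far along, and B4-H4 and H4-C7 are about equally far along at the transition state of the oxazol-2-yl member. What about H3, on its way from N3 to O8? At the transition state of the 1,3-dioxolan-2-yl member, H3-O8 and H3-N3 are about equally far along, and at the transition state of the oxazol-2-yl member, H3-O8 and H3-N3 are about equally far along. Where on the path does the saddle point stand? The transition state is central in both members. And how do the two members compare, bond by bond and atom by atom? The two members are about the same in the share of its change in bond order that H3-O8 has made, the share of its change in bond order that H4-C7 has made, the share of its change in bond order that H3-N3 has made, the share of its change in bond order that B4-H4 has made, the charge on H3, the charge on N3, the charge on B4, the charge on H4, the charge on C7 and the charge on O8, all at the transition state.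

Where does each step end? The reaction energy in electronic energy between the separate, relaxed molecules of the two sides at ωB97M-V/def2-TZVP//B3LYP-D3(BJ)/def2-SVP in the gas phase for the oxazol-2-yl member, -19.4 kcal/mol, is higher than that for the 1,3-dioxolan-2-yl member, -22.8 kcal/mol.

One check remains: the same pair of barriers on the method that supplied the geometries. The barrier in electronic energy above the separated molecules at B3LYP-D3(BJ)/def2-SVP in the gas phase for the 1,3-dioxolan-2-yl member, -3.6 kcal/mol, is lower than that for the oxazol-2-yl member, 3.0 kcal/mol.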